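We begin with the structures alone: the forecaster thought of a cycloaddition that would close a four-membered ring. Let us put names on the board: partner A is `O=[C:2]=[CH:7]F`, which bears C2 and C7, and partner B is `C[Si](C)(C)CC[CH:4]=[O:1]`, which bears O1 and C4. We draw the product beside them and mark the atoms. As drawn, C7-C4 and C2-O1 form, while C7-C2 and C4-O1 each drop to a single bond, and the new ring holds C2, C7, C4 and O1.

The forecaster pictured the lone pair of O1 attacking the electrophilic carbon C2. It reasoned that C2-O1 would be quite advanced at the saddle point. It expected C7-C4 to be still long and barely forming there. The forecaster reasoned that one bond would be well formed and the other would not. It assumed that the four-membered ring would still be open. It concluded that the saddle point would be central, biased toward neither reactant nor product.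

For the height of the climb, the forecaster reasoned from thermal cycloadditions of this kind without a catalyst. It expected the fluorine on C7 to make C2 more electrophilic and to trim the barrier. It judged the aliphatic aldehyde of partner B to be only moderately reactive at O1 and at C4. It thought the silyl group too remote from the reacting centres to count for much.

Now we open the calculation and walk along it, with the geometry on the left of the board and the energies on the right. In the calculation, the path has a single stage. Let us take the forming bonds one at a time and write their lengths next to them. The optimised saddle point shows C7-C4 at 2.47 Å at the transition state. The forecast of 2.35 Å for C7-C4 is 0.12 Å shorter than the calculated value and counts as a hit. On the other forming bond, the same structure has C2-O1 at 1.76 Å. The forecast of 1.75 Å for C2-O1 is 0.01 Å shorter than the calculated value and counts as a hit. For reference we add the finished ring, which has C7-C4 at 1.54 Å at the product end of the path and C2-O1 at 1.37 Å.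

Next we want a measure of the bonding itself. By bond order is meant the Wiberg bond order in the IAO basis, by charge the IAO charge, at B3LYP-D3(BJ)/def2-SVP. The bond order of C2-O1 at the transition state, 0.44, is larger than that of C7-C4, 0.22. The two double bonds of the partners come in as C7-C2 with a bond order of 1.39 at the transition state and C4-O1 with a bond order of 1.49. How far has each new bond travelled? C7-C4 has covered 23% of the way to its product bond order, and C2-O1 has covered 38% of the way to its product bond order. On average the two forming bonds stand at 31% of their change in bond order, with a synchronicity of 0.74 at the transition state. As to where the saddle point stands on the path, the blind forecast that the transition state would be central does not hold: the saddle point is early.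

What about charge? Between the partners, partner A has taken up 0.10 e of charge at the transition state, and partner B has given up 0.10 e of charge at the transition state. Atom by atom, the board takes 0.38 e on C2 at the reactant end of the path beside 0.41 e on C2 at the transition state. For the oxygen we write -0.38 e on O1 at the reactant end of the path and -0.35 e on O1 at the transition state. The aldehyde carbon gets 0.28 e on C4 at the reactant end of the path and 0.23 e on C4 at the transition state.

Now we move to the right of the board, and one convention covers that whole side: unless something else is named, an energy here is an electronic energy at ωB97M-V/def2-TZVP on geometries from B3LYP-D3(BJ)/def2-SVP in the gas phase, and a barrier is counted from the complex of the two partners. We start with the frontier orbitals. Partner A brings the HOMO of partner A at -6.6 eV at B3LYP-D3(BJ)/def2-SVP and the LUMO of partner A at -2.3 eV at B3LYP-D3(BJ)/def2-SVP. Partner B brings the HOMO of partner B at -6.8 eV at B3LYP-D3(BJ)/def2-SVP and the LUMO of partner B at -0.6 eV at B3LYP-D3(BJ)/def2-SVP. Pairing them across the two molecules, the gap from the HOMO of partner A to the LUMO of partner B at B3LYP-D3(BJ)/def2-SVP, 5.9 eV, is larger than the gap from the HOMO of partner B to the LUMO of partner A at B3LYP-D3(BJ)/def2-SVP, 4.5 eV. For the whole step the calculation gives a reaction energy in electronic energy between the minima at the two ends of the path at ωB97M-V/def2-TZVP//B3LYP-D3(BJ)/def2-SVP in the gas phase that comes to -39.8 kcal/mol. The climb to the saddle point comes out as a barrier of 16.8 kcal/mol in electronic energy above the complex of the two partners at ωB97M-V/def2-TZVP//B3LYP-D3(BJ)/def2-SVP in the gas phase. The blind forecast of 22.0 kcal/mol for the barrier in electronic energy above the complex of the two partners at ωB97M-V/def2-TZVP//B3LYP-D3(BJ)/def2-SVP in the gas phase lies 5.2 kcal/mol over the calculated value.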